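How far can someone get with this step from the drawn structures alone, with no calculation at hand?

Start with what the forecaster had in front of it: the structures, the bonds that change, the level, the medium and the question asked. It had no number of the calculation. So let us look at what it looked at. The reaction as drawn is `Fc1ccc([NH2+:9][BH3-:3])cc1.C1CC1[CH:4]=[O:5]>>Fc1ccc([NH:9][BH2:3])cc1.C1CC1[CH2:4][OH:5]`. As drawn, from left to right, this step is a transfer of two hydrogens from an amine borane to a carbonyl group. Partner A is `[BH3-:3][NH2+:9]c1ccc(F)cc1`, which bears B3, H3, H9 and N9, and partner B is `[O:5]=[CH:4]C1CC1`, which bears C4 and O5.

Partner A carries H3 on boron and H9 on nitrogen, with a formal plus on N9 and a formal minus on B3. N9 stands on a benzene ring that has a fluorine para to it. Partner B has the double bond C4-O5, and C4 carries a cyclopropyl ring, three-membered as drawn. Reading across the arrow, H3-C4 and H9-O5 form, H9-N9 and B3-H3 break, and C4-O5 drops to a single bond.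

Now follow the reasoning. The forecaster pictured both hydrogens moving in one cyclic arrangement. It reasoned that their opposite polarity would stabilise that arrangement, and it argued that no isolated charge would have to build up. It thought the aryl ring and the fluorine would make H9 more acidic and H3 a somewhat weaker hydride. The cyclopropyl group was thought to have a small net effect at C4. The forecaster guessed one figure for the barrier on these lines. It expected the hydride transfer to lead the proton transfer. It guessed that B3-H3 would be substantially stretched at the transition state, and it expected H3-C4 to be still long there. The forecaster concluded that the transition state should be central because the transferring hydrogen would sit roughly midway and the proton transfer would be only partly advanced.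

Let us take the calculation in three parts: the energy, the two lengths, and the look of the transition state. To fix the convention, the level is ωB97M-V/def2-TZVP//B3LYP-D3(BJ)/def2-SVP in the gas phase, the energies are given in electronic energy and a barrier is counted from the complex of the two partners, unless something else is named. Starting from the height of the saddle point, level after level on the same structures (the saddle point and the minima on both sides, from B3LYP-D3(BJ)/def2-SVP), the barrier in electronic energy above the complex of the two partners in the gas phase reads 14.3 kcal/mol at B3LYP-D3(BJ)/def2-SVP, 18.6 kcal/mol at B3LYP/6-31G(d), 16.1 kcal/mol at B3LYP-D3(BJ)/def2-TZVP, 16.2 kcal/mol at M06-2X/6-311+G(d,p) and 18.2 kcal/mol at ωB97M-V/def2-TZVP. The blind forecast of 22.0 kcal/mol for the barrier in electronic energy above the complex of the two partners at ωB97M-V/def2-TZVP//B3LYP-D3(BJ)/def2-SVP in the gas phase turned out 3.8 kcal/mol too high. Past the saddle point, the step closes with a reaction energy that comes to -15.3 kcal/mol in electronic energy between the minima at the two ends of the path at ωB97M-V/def2-TZVP//B3LYP-D3(BJ)/def2-SVP in the gas phase. Each partner pays to reach the transition state, and the electronic distortion energy of partner B at B3LYP-D3(BJ)/def2-SVP in the gas phase, 16.4 kcal/mol, is smaller than that of partner A, 21.7 kcal/mol. Set against that payment is an electronic interaction energy of -38.0 kcal/mol between the two distorted partners at the transition state at B3LYP-D3(BJ)/def2-SVP in the gas phase. Turning to the frontier orbitals, the gap from the HOMO of partner B to the LUMO of partner A at B3LYP-D3(BJ)/def2-SVP, 5.8 eV, is smaller than the gap from the HOMO of partner A to the LUMO of partner B at B3LYP-D3(BJ)/def2-SVP, 6.5 eV.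

Now the two lengths. The bond at boron begins with a B3-H3 distance of 1.23 Å at the reactant end of the path and reaches a B3-H3 distance of 1.37 Å at the transition state. The forecast of 1.38 Å for B3-H3 turned out 0.01 Å too long, which counts as a hit. For the new bond at carbon, the path ends with an H3-C4 distance of 1.11 Å at the product end of the path, and the transition state carries an H3-C4 distance of 1.39 Å at the transition state. The forecast of 1.50 Å for H3-C4 turned out 0.11 Å too long.

That leaves the look of the transition state, and for this we need a scale. By bond order is meant the Wiberg bond order in the IAO basis, by charge the IAO charge, at B3LYP-D3(BJ)/def2-SVP. The charges come next, with B3 with a charge of -0.35 e at the reactant end of the path and B3 with a charge of -0.17 e at the transition state. Beside them stand O5 with a charge of -0.42 e at the reactant end of the path and O5 with a charge of -0.55 e at the transition state. Now take the four bonds in pairs. On the hydrogen that travels between boron and carbon, B3-H3 stands at 47% of its change in bond order, and H3-C4 stands at 45% of its change in bond order. On the hydrogen that travels between nitrogen and oxygen, H9-N9 stands at 30% of its change in bond order, and H9-O5 stands at 31% of its change in bond order. On average the four forming and breaking bonds stand at 38% of their change in bond order. The blind forecast that the transition state would be central does not hold: the transition state is early.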